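`C=CC[N:9]=[N+:6]=[N-:3].FC(F)(F)OC[C:5]#[CH:7]>>C=CC[n:9]1[n:6][n:3][c:5](COC(F)(F)F)[cH:7]1`

`C=CC[N:9]=[N+:6]=[N-:3].FC[C:5]#[CH:7]>>C=CC[n:9]1[n:6][n:3][c:5](CF)[cH:7]1`

The two reactions shown share their class: either one, taken from left to right as drawn, is a 1,3-dipolar cycloaddition of an azide to an alkyne.

The single change between the two structures is one group: the trifluoromethoxy member carries a trifluoromethoxy group where the fluoro member carries a fluorine atom. On the left-hand side of each reaction stand two molecules. One is allyl azide, a chain of N9, N6 and N3 with the allyl group on N9. The other is a terminal alkyne, its triple bond between C5 and C7, with hydrogen on C7 and a methylene carbon on C5. On the right-hand side stands one molecule, a triazole, whose five-membered ring holds N9, N6, N3, C5 and C7. Two bonds are new on that side: N9-C7 forms, and N3-C5 forms. What is gone is the triple bond between C5 and C7 and the open azide chain, its three nitrogens now lying in the ring. The changed group stands on no atom whose bonds change. On both sides of each reaction it is attached to the methylene carbon next to C5, two bonds away from C5.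

For both members the reaction energy is taken between the separate, relaxed molecules of the two sides, right-hand side less left-hand side; only the level changes; the reaction energies stay electronic and in the gas phase; at neither level is a structure relaxed again: reactants and products stand as optimised at B3LYP-D3(BJ)/def2-SVP; lower means more negative or less positive, and a lower member is named only where the two differ by more than 1.0 kcal/mol.

At M06-2X/def2-TZVP the trifluoromethoxy member shows a reaction energy of -74.8 kcal/mol, the fluoro member one of -74.2 kcal/mol: a difference of 0.6 kcal/mol, too close to call.

The trifluoromethoxy member has a reaction energy of -78.2 kcal/mol at ωB97M-V/def2-TZVP, the fluoro member one of -77.1 kcal/mol; the two differ by 1.1 kcal/mol, with the trifluoromethoxy member the lower.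

The fluoro member's reaction energy less the trifluoromethoxy member's equals the energy of an exchange on paper, in which the fluoro member's reaction runs forwards and the trifluoromethoxy member's backwards.

The trifluoromethoxy member's reaction energy shifts by -3.4 kcal/mol between M06-2X/def2-TZVP and ωB97M-V/def2-TZVP; the fluoro member's shifts by -2.9 kcal/mol; the difference between the two changes by 0.5 kcal/mol, from +0.6 kcal/mol to +1.1 kcal/mol.

Within the class (697 counted pairs from 504 reactions), by size, reaction energies shift by 3.5 kcal/mol in the median and differences change by 0.2 kcal/mol; eight in ten differences change by no more than 0.4 kcal/mol; 469 pairs can be ranked at M06-2X/def2-TZVP, and at ωB97M-V/def2-TZVP the ranking is unchanged in 432, reversed in none and lost, as too close, in 37; this pair was itself counted for the class.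

Given a further pair from this class, take the difference as it stands at M06-2X/def2-TZVP and use that value at ωB97M-V/def2-TZVP: eight pairs out of ten stay within 0.4 kcal/mol; in 432 of the 469 ranked pairs the lower member stays the same; for a single reaction energy the median shift is 3.5 kcal/mol: at least twice a difference's 0.2 kcal/mol; agreement between the two settings is counted; the accuracy of either level is a separate matter.

This pair: a change of 0.5 kcal/mol in the difference, outside the 0.4 kcal/mol that covers eight pairs in ten; at M06-2X/def2-TZVP no lower member can be named, while at ωB97M-V/def2-TZVP the trifluoromethoxy member lies lower.

How often such an estimate holds was counted on some computed cases of the class; for further cases it may hold less often.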